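Student: What happens when the cyano group of `N#C[C@H](N)C(N)=O` moves from carbon to oxygen, and how high is the climb?

Tutor: Let us begin where a forecaster began who saw only the drawn structures and nothing of the calculation. The forecaster thought of a shift of the cyano group within one molecule. It reasoned that the cyano carbon would have to bridge its old anchor and its new anchor across the carbon atom between them. The forecaster pictured a tight arrangement in which the migrating carbon should carry two partial bonds at once. The forecaster argued that the two amino groups would help the departing cyano unit to carry charge, and it thought that this help would leave the cost of the four-centre geometry standing. It also expected the product to lie above the reactant, and it concluded that the barrier should be a costly one. The forecaster assumed that both partial bonds would be stretched. The forecaster judged that the migrating carbon would stand roughly midway between its anchors, so it expected a central transition state.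

Now to the molecule itself, with labels: `N#[C:6][C@H:5](N)[C:2](N)=[O:9]>>N#[C:6][O:9]/[C:2](N)=[CH:5]/N`. In the reactant, C5 bears the cyano carbon C6, an amino group and the amide carbon C2, and C2 bears O9 and a second amino group. In the product, `N#[C:6][O:9]/[C:2](N)=[CH:5]/N`, C6 sits on O9. Reading the drawings, C6-O9 forms and C5-C6 breaks. C5-C2 rises to a double bond, and C2-O9 drops to a single bond. The reacting atoms C6, C5, C2 and O9 form a ring of four atoms at the transition state. As to the course of the path, the path runs in one stage.

Start with the geometry of the bond that is given up. The optimised reactant has C5-C6 at 1.48 Å at the reactant end of the path. At the saddle point the calculation finds C5-C6 at 1.97 Å at the transition state. On this distance, the forecast of 2.10 Å for C5-C6 came out 0.13 Å too long, which counts as a hit.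

The new bond comes next. The same structure shows C6-O9 at 1.50 Å, and the path ends with C6-O9 at 1.29 Å at the product end of the path. The blind forecast of 1.95 Å for C6-O9 at the transition state came out 0.45 Å too long.

How far have the bonds come in electronic terms? A word on the measures: bond orders are Wiberg bond orders in the IAO basis and charges are IAO charges, at B3LYP-D3(BJ)/def2-SVP. The migrating carbon carries a C6-O9 bond order of 0.76 at the transition state and a C5-C6 bond order of 0.44. The framework of the amide has a C5-C2 bond order of 1.18 and a C2-O9 bond order of 1.20. Expressed as progress, C6-O9 has covered 66% of the way to its product bond order, and C5-C6 has covered 57% of the way to its product bond order. Over both, the two forming and breaking bonds have made 61% of their change in bond order on average, with a synchronicity of 0.93 at the transition state. Where the saddle point lies along the path is then the question, and the blind forecast that the transition state would be central does not hold: the saddle point is late.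

The charges can be followed atom by atom. O9 goes from a charge of -0.47 e on O9 at the reactant end of the path to a charge of -0.31 e on O9 at the transition state. C5 goes from a charge of -0.08 e on C5 at the reactant end of the path to a charge of -0.20 e on C5 at the transition state. For C6 the computed values are a charge of 0.11 e on C6 at the reactant end of the path and a charge of 0.17 e on C6 at the transition state.

What remains is your question about the height. For the convention, energies are given in electronic energy at ωB97M-V/def2-TZVP//B3LYP-D3(BJ)/def2-SVP in the gas phase, unless something else is named, and a barrier is counted from the minimum at the reactant end of the path. Between its two ends the path has a reaction energy in electronic energy between the minima at the two ends of the path at ωB97M-V/def2-TZVP//B3LYP-D3(BJ)/def2-SVP in the gas phase that comes to 40.7 kcal/mol. For the climb, two other functionals can be set down beforehand: one gives a 79.8 kcal/mol barrier in electronic energy above the minimum at the reactant end of the path at B3LYP-D3(BJ)/def2-SVP in the gas phase. Another gives an 81.2 kcal/mol barrier in electronic energy above the minimum at the reactant end of the path at M06-2X/def2-TZVP//B3LYP-D3(BJ)/def2-SVP in the gas phase. The value to answer you with is an 81.1 kcal/mol barrier in electronic energy above the minimum at the reactant end of the path at ωB97M-V/def2-TZVP//B3LYP-D3(BJ)/def2-SVP in the gas phase. Set against that, the blind forecast of 47.0 kcal/mol for the barrier in electronic energy above the minimum at the reactant end of the path at ωB97M-V/def2-TZVP//B3LYP-D3(BJ)/def2-SVP in the gas phase came out 34.1 kcal/mol too low.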